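`N#CC[N:1]=[N+:6]=[N-:7].CC(=O)N[CH:5]=[CH2:9]`

The bonds to be made, N1-C9 and N7-C5, and the bonds drawn double that end up single, N1-N6 and C9-C5, can be read from the labelled reaction `N#CC[N:1]=[N+:6]=[N-:7].CC(=O)N[CH:5]=[CH2:9]>>CC(=O)N[C@H:5]1[N:7]=[N:6][N:1](CC#N)[CH2:9]1`. As drawn, from left to right, this step is a 1,3-dipolar cycloaddition of an azide to an alkene. One molecule is an azide, a chain of three nitrogens. N1 carries a cyanomethyl group, a methylene carbon joined to a cyano group, and is double-bonded to N6; N6 bears a formal positive charge and is double-bonded to N7, which bears a formal negative charge and carries no other group. The other molecule is an acetamide whose nitrogen carries a vinyl group. The carbon-carbon double bond of that vinyl group runs between C5 and C9: C5 bears the amide nitrogen and one hydrogen, and C9 is the methylene end with two hydrogens. The two molecules join end to end. The substituted azide nitrogen N1 joins the methylene carbon C9 through the new bond N1-C9, and the terminal azide nitrogen N7 joins the amide-bearing carbon C5 through the new bond N7-C5. C9-C5 drops to a single bond, and N1-N6 drops to a single bond. Neither molecule loses an atom. The cyano group and the amide group appear unchanged in the product. New in the product is a five-membered ring of three nitrogens and two carbons, with a double bond drawn between N6 and N7 and no formal charge on any atom. C5 now bears the amide nitrogen, one hydrogen, N7 and C9, and is a stereocentre with the configuration drawn; N1 bears the cyanomethyl group, N6 and C9. The geometries come from B3LYP-D3(BJ)/def2-SVP; the barriers, electronic energies in the gas phase, count from the separated molecules. At M06-2X/def2-TZVP this step's barrier is 21.1 kcal/mol, at ωB97M-V/def2-TZVP 19.1 kcal/mol: a move by -2.0 kcal/mol. For that change the class's median is -2.4 kcal/mol over 443 steps computed alike; eight of ten lie between -2.7 kcal/mol and -1.9 kcal/mol; this step lies inside that span. A next step of this class computed alike: its barrier at M06-2X/def2-TZVP plus the class's median, give or take 0.5 kcal/mol, is what to expect at ωB97M-V/def2-TZVP: it held in eight of ten or more of these steps. For this step the sum is 18.7 kcal/mol and the barrier at ωB97M-V/def2-TZVP 19.1 kcal/mol: 0.4 kcal/mol apart, within the allowance.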